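What can be read off the structures before any energy is named? Take the trifluoromethyl member, `CO[C:4]1=[CH:9][C:8](=O)[C@@H:1]1C(F)(F)F`: a four-membered ring of C1, C8, C9 and C4. C8 carries the carbonyl oxygen, C4 carries the methoxy group, and C1 carries the trifluoromethyl group and a hydrogen. The cyanomethyl member, `CO[C:4]1=[CH:9][C:8](=O)[C@@H:1]1CC#N`, has a cyanomethyl group at that same position and differs in nothing else. On opening, C8-C1 breaks, C4-C1 rises to a double bond, C8-C9 gains double-bond character and C9-C4 drops to a single bond, giving `CO/C(C=C=O)=C/C(F)(F)F` in the trifluoromethyl case. The group that varies stands directly on an atom that loses a bond.

What should this one change do to the barrier? The forecaster pictured the group on C1 turning inward during the opening. It reasoned that the cyanomethyl group would behave as a plain alkyl arm with a remote nitrile. It expected the carbon-fluorine antibonding orbitals of the trifluoromethyl group to accept density from the breaking bond. The forecaster concluded that the trifluoromethyl member would have the lower barrier, and it guessed a size for the gap between the two.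

What follows is electronic energy at ωB97M-V/def2-TZVP on geometries from B3LYP-D3(BJ)/def2-SVP in the gas phase wherever nothing else is named, with each barrier counted from the reactant at its lowest located minimum. The blind forecast that the trifluoromethyl member would have the lower barrier holds: the barrier in electronic energy above the reactant at its lowest located minimum at ωB97M-V/def2-TZVP//B3LYP-D3(BJ)/def2-SVP in the gas phase for the cyanomethyl member, 30.3 kcal/mol, is higher than that for the trifluoromethyl member, 26.2 kcal/mol. On the size of the gap, the blind forecast of 2.0 kcal/mol for the gap by which the trifluoromethyl member would lie below the other, both barriers taken in electronic energy above the reactant at its lowest located minimum at ωB97M-V/def2-TZVP//B3LYP-D3(BJ)/def2-SVP in the gas phase, came out 2.1 kcal/mol too small. Set directly side by side, the barrier in electronic energy above the reactant at its lowest located minimum at ωB97M-V/def2-TZVP//B3LYP-D3(BJ)/def2-SVP in the gas phase of the trifluoromethyl member lies 4.1 kcal/mol below that of the cyanomethyl member.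

Now to the transition states, beginning with the bond at the atom that carries the group. By bond order is meant the Wiberg bond order in the IAO basis, at B3LYP-D3(BJ)/def2-SVP. How far has C8-C1 come at each transition state? The share of its change in bond order that C8-C1 has made at the transition state of the cyanomethyl member, 62%, and that at the transition state of the trifluoromethyl member, 66%, are about the same. And what is the distance across that bond? C8-C1 at the transition state of the cyanomethyl member, 2.19 Å, is shorter than that bond at the transition state of the trifluoromethyl member, 2.23 Å. Where along the path do the two saddle points stand? The transition state is late in both members.

That leaves the end of the step: what do the separated products lie at, relative to each reactant? The reaction energy in electronic energy between the separate, relaxed molecules of the two sides at ωB97M-V/def2-TZVP//B3LYP-D3(BJ)/def2-SVP in the gas phase for the trifluoromethyl member, 1.2 kcal/mol, is lower than that for the cyanomethyl member, 4.4 kcal/mol. One check remains: what does the level used for the geometries give for the two barriers? The barrier in electronic energy above the reactant at its lowest located minimum at B3LYP-D3(BJ)/def2-SVP in the gas phase for the trifluoromethyl member, 23.8 kcal/mol, is lower than that for the cyanomethyl member, 27.2 kcal/mol.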